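`C[C:8](C(O)[CH2:9]C)=[O:3]`

C9-C8, O3-H9, C9-H9: which of these has to be made and which broken in `C[C:8](C(O)[CH2:9]C)=[O:3]>>C[C:8]1([OH:3])C(O)[CH:9]1C`? In this step, as in every member of its class, a carbon-carbon bond forms, a hydrogen-oxygen bond forms, a carbon-hydrogen bond breaks and a carbon-oxygen double bond becomes a single bond; the members are steps that start from one molecule, all from two public data sets and recomputed here. The class takes in which changing bonds share an atom and leaves out all else in a structure; in size the members go up to 10 non-hydrogen atoms. What are you looking at? The reactant is an open-chain hydroxy ketone. C8 is its ketone carbon: it carries a methyl group and the double bond to O3, and its third neighbour is the carbon that bears the hydroxyl group. C9 is the methylene carbon joined to that hydroxyl-bearing carbon; it bears a methyl group and two hydrogens, and H9 is one of them. Which atoms pair up? C9-H9 breaks, and H9 becomes bonded to O3 in the new O3-H9 bond. C9-C8 is the new bond between the two carbons, and C8-O3 drops to a single bond. Where do these changes meet? At the saddle point C9, H9, O3 and C8 form a ring of four atoms. And what do you have at the end? A cyclopropane: its three ring atoms are C8, C9 and the hydroxyl-bearing carbon. C8 now bears its methyl group and a hydroxyl group of O3 and the former H9, and C9 bears its methyl group and one hydrogen. One level throughout, B3LYP-D3(BJ)/def2-SVP, gas phase, geometries and harmonic frequencies included; in this class one molecule passes through the saddle point; each barrier is taken from the minimum at the reactant end of the path. The energy that vibrations keep at absolute zero, the zero-point energy, differs between starting point and saddle point: that difference is added to the electronic barrier. With zero-point energy the barrier of this step reads 87.9 kcal/mol, in electronic energy 91.3 kcal/mol: they differ by the correction, -3.4 kcal/mol. Four in five of 96 counted steps of the class show a correction from -4.5 kcal/mol to -2.6 kcal/mol, median -3.5 kcal/mol; this step's correction lies inside that range. With only the electronic barrier of a further step in hand: take off 3.5 kcal/mol, keep 1.0 kcal/mol as margin; at least four of five counted steps lay inside. 91.3 kcal/mol less 3.5 kcal/mol leaves 87.8 kcal/mol; computed: 87.9 kcal/mol; the gap, 0.1 kcal/mol, lies inside the margin.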